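`[CH:8]#[N+:5][O-:3].CC[CH:9]=[S:6]`

Keep C8-S6 and O3-C9 in view as you read the reaction: `[CH:8]#[N+:5][O-:3].CC[CH:9]=[S:6]>>CC[C@@H:9]1[O:3][N:5]=[CH:8][S:6]1`. As drawn, from left to right, this step is a 1,3-dipolar cycloaddition of a nitrile oxide to a thiocarbonyl group.

What are the two molecules on the left? The nitrile oxide is `[CH:8]#[N+:5][O-:3]`, a chain of three atoms with a triple bond between C8 and N5, a positive formal charge on N5 and a negative one on O3. Its partner is the thioaldehyde `CC[CH:9]=[S:6]`, with a double bond between C9 and S6. On the right stands one molecule, `CC[C@@H]1ON=CS1`, a five-membered ring that carries no formal charges.

Which bonds are new? C8-S6 forms between the carbon end of the nitrile oxide and the sulfur, and O3-C9 forms between its oxygen end and the thiocarbonyl carbon. And which are gone? As drawn, no pair of bonded atoms comes apart: C8-N5 drops to a double bond, and S6-C9 drops to a single bond. What sits at the reacting atoms? C8 carries one hydrogen, while C9 carries one hydrogen and an ethyl group, and C9 is drawn as a stereocentre in the ring.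

Throughout this class two molecules become one; everything here is at B3LYP-D3(BJ)/def2-SVP in the gas phase, the geometries and harmonic frequencies too; each reaction energy is the difference between the separate, relaxed molecules of the two sides: what the product side has, less what the reactant side has; free energies are for ideal gases at 298.15 K, each species at 1 atm. For this step the calculation gives a reaction energy of -43.0 kcal/mol in electronic energy and of -26.4 kcal/mol in free energy: its correction is +16.6 kcal/mol. By itself the entropy term is +13.8 kcal/mol: of two molecules' translation and rotation only one molecule's is left in the product; the remaining +2.8 kcal/mol of the correction comes from zero-point energy and thermal enthalpy. Over all 22,021 computed steps in which two molecules become one, whatever their class, none larger than 28 non-hydrogen atoms, the median of the corrections is +18.1 kcal/mol and four in five fall between +16.1 kcal/mol and +19.7 kcal/mol; so a step of no known class is estimated by its electronic reaction energy plus 18.1 kcal/mol, with 2.0 kcal/mol as the margin. That count is mostly of cycloadditions, though, and a whole class of any kind can lie outside its margin, often at about 15 kcal/mol. Among 71 counted steps of this class the median correction is +16.5 kcal/mol; +15.3 kcal/mol to +18.0 kcal/mol holds four in five; this step's own correction lies inside that range. With the class known, add 16.5 kcal/mol to a further step's electronic reaction energy to get the one in free energy, with a margin of 1.5 kcal/mol (how far that range reaches from its median); it is the correction's spread that the margin measures: how accurate the reaction energy is at this level is another matter. Here the rule by the count of molecules yields -24.9 kcal/mol and the calculation -26.4 kcal/mol: a gap of 1.5 kcal/mol, inside that rule's margin of 2.0 kcal/mol. The class's rule, worked likewise: -43.0 kcal/mol plus 16.5 kcal/mol gives -26.5 kcal/mol, 0.1 kcal/mol from the computed -26.4 kcal/mol, inside the class's margin of 1.5 kcal/mol; the nearer estimate is the class's.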